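A: The first thought on seeing `CS[C:2](=[S:4])[O:8][C:1](C)(CCC#N)[CH3:6]>>CS[C:2]([SH:4])=[O:8].C[C:1](CCC#N)=[CH2:6]` went straight to the doubly bonded sulfur and to a hydrogen on a methyl group of the tertiary carbon. The step drawn here, read from left to right, is a Chugaev elimination.

B: Read the drawing for me. Which atoms are in play?

A: C1 carries two methyl groups and a chain that ends in the cyano group. O8 links C1 to C2, and C2 bears S4 and a methylthio group. One of the methyl carbons is C6, and it holds H6.

B: And the bonds?

A: H6-S4 forms. H6-C6 and C1-O8 break. C2-S4 drops to a single bond. O8-C2 rises to a double bond, and so does C6-C1. The reacting atoms S4, C2, O8, C1, C6 and H6 form a ring of six at the transition state.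

B: What did the forecaster make of the tertiary carbon?

A: The forecaster reasoned that C1 should let go of O8 readily. The forecaster argued that the alkyl groups on C1 should stabilise the positive charge developing there. The forecaster judged the cyano group too remote to change this.

B: What lengths did that lead to?

A: The forecaster expected C1-O8 to be stretched beyond a normal single bond and still short of severed. It expected H6-C6 to be stretched too, with H6 still closer to C6 than to S4.

B: And the overall look of the transition state?

A: It expected a central transition state, neither clearly early nor clearly late.

B: How high a climb?

A: It expected moderate heating to suffice for this tertiary case. It reasoned that the alkyl groups at C1 should bring the barrier beneath those of primary and secondary cases.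

B: Now the calculation. On what footing do the energies stand?

A: Unless something else is named, an energy here is an enthalpy at B3LYP-D3(BJ)/def2-TZVP on geometries from B3LYP-D3(BJ)/def2-SVP in the gas phase and a barrier is counted from the minimum at the reactant end of the path.

B: Then the climb, across the methods tried on these structures.

A: Keeping the structures of the saddle point and of the minima on both sides as B3LYP-D3(BJ)/def2-SVP gave them, the barrier in enthalpy above the minimum at the reactant end of the path in the gas phase is 25.0 kcal/mol at B3LYP-D3(BJ)/def2-SVP, 26.6 kcal/mol at B3LYP/6-31G(d), 31.2 kcal/mol at M06-2X/6-311+G(d,p), 34.9 kcal/mol at M06-2X/6-31G(d) and 23.5 kcal/mol at B3LYP-D3(BJ)/def2-TZVP. The blind forecast of 32.0 kcal/mol for the barrier in enthalpy above the minimum at the reactant end of the path at B3LYP-D3(BJ)/def2-TZVP//B3LYP-D3(BJ)/def2-SVP in the gas phase turned out 8.5 kcal/mol too high.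

B: And the two ends of the path?

A: Between them the calculation has a reaction energy of 3.9 kcal/mol at B3LYP-D3(BJ)/def2-TZVP//B3LYP-D3(BJ)/def2-SVP in the gas phase, in enthalpy, between the minima at the two ends of the path.

B: Now the geometry. Take the bond that the methyl group gives up.

A: The computed structures have H6-C6 measuring 1.10 Å at the reactant end of the path, then H6-C6 measuring 1.22 Å at the transition state. The forecast of 1.32 Å for H6-C6 turned out 0.10 Å too long, which counts as a hit.

B: The carbon-oxygen bond?

A: Here the optimised structures carry C1-O8 measuring 1.47 Å at the reactant end of the path, then C1-O8 measuring 2.31 Å at the transition state. The forecast of 2.05 Å for C1-O8 turned out 0.26 Å too short.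

B: And the sulfur side of the hydrogen's journey?

A: In the calculation the new bond spans H6-S4 measuring 1.89 Å, then H6-S4 measuring 1.35 Å at the product end of the path.

B: How far has each bond come in electronic terms?

A: Bond orders are Wiberg bond orders in the IAO basis and charges are IAO charges, at B3LYP-D3(BJ)/def2-SVP. The bonds that form and break carry a bond order of 0.27 for H6-S4 at the transition state, a bond order of 0.63 for H6-C6 and a bond order of 0.16 for C1-O8. Among the bonds whose order shifts stand a bond order of 1.29 for C6-C1, a bond order of 1.56 for O8-C2 and a bond order of 1.29 for C2-S4.

B: Put the first set on a common scale, from reactant to product.

A: H6-S4 has covered 28% of the way to its product bond order, and H6-C6 has covered 34% of the way to its product bond order. Next, C1-O8 has covered 81% of the way to its product bond order. At the transition state, C1-O8 is further along than H6-S4, and at the transition state, C1-O8 is further along than H6-C6.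

B: And along the path?

A: Along the path C1-O8 changes before H6-S4, and along the path H6-C6 lags behind C1-O8. The path has a single stage.

B: Where does that leave the transition state as a whole?

A: The three forming and breaking bonds have made 48% of their change in bond order on average at the transition state. The blind forecast that the transition state would be central holds: the saddle point is central.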